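Which bonds have to be made, and which broken, in `[CH2:4]=[S+:7][O-:5].C[C:9](C)=[CH:8]C=O>>C[C:9]1(C)[O:5][S:7][CH2:4][C@@H:8]1C=O`?

The step drawn here, read from left to right, is a 1,3-dipolar cycloaddition of a sulfine (a thiocarbonyl oxide) to an alkene.

Two bonds form: C4-C8 joins the methylene end of the sulfine to the alkene, and O5-C9 joins the sulfine's oxygen to the alkene's other carbon. No bond is lost outright. C4-S7 drops to a single bond, and C8-C9 drops to a single bond.

What are the two molecules on the left? The sulfine is a chain of three atoms, C4, S7 and O5, with a formal positive charge on S7 and a formal negative charge on O5. The alkene is an unsaturated aldehyde.

What sits at the reacting atoms? Two methyl groups stand on C9 and the formyl group on C8, while C4 bears hydrogens alone.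

What stands on the right? One neutral molecule, a five-membered ring of O5, S7, C4, C8 and C9, with no formal charges. C8 is a stereocentre in this ring, drawn as one configuration.

The geometries, the harmonic frequencies and the energies all come from one level, B3LYP-D3(BJ)/def2-SVP in the gas phase; for both reaction energies the reactant side's energy is taken off the product side's: a difference between the separate, relaxed molecules of the two sides; throughout this class two molecules become one. A correction of +4.6 kcal/mol leads from this step's reaction energy of -42.2 kcal/mol in electronic energy to -37.6 kcal/mol with zero-point energy. Every vibration keeps some energy even at absolute zero, its zero-point energy; two molecules end as one, so free motion has turned into further vibrations, and the product side holds more zero-point energy. For the 22,029 computed steps of whatever class in which two molecules become one, the largest with 28 non-hydrogen atoms, the middle one of the corrections is +4.5 kcal/mol; four in five stay between +3.4 kcal/mol and +5.6 kcal/mol; a step of an unknown class can go by this: add 4.5 kcal/mol to its electronic reaction energy, give or take 1.1 kcal/mol. That count is mostly of cycloadditions, though, and a whole class of any kind can lie outside its margin. Counting this class alone, 512 steps give a median correction of +4.7 kcal/mol, four in five between +4.3 kcal/mol and +5.1 kcal/mol; this step's own correction lies inside that range. The class's rule gives a further step's reaction energy with zero-point energy as its electronic reaction energy plus 4.7 kcal/mol, give or take 0.4 kcal/mol (how far that range reaches from its median); neither margin says how accurate a reaction energy is at this level: each measures the spread of the correction. On this step the coarser rule gives -37.7 kcal/mol against -37.6 kcal/mol computed: 0.1 kcal/mol apart, inside the coarser rule's margin of 1.1 kcal/mol. By the class's rule the estimate is -42.2 kcal/mol plus 4.7 kcal/mol, or -37.5 kcal/mol: a gap of 0.1 kcal/mol to the computed -37.6 kcal/mol, inside that rule's margin of 0.4 kcal/mol; of the two rules neither lands nearer. Oxidised sulfur needs a larger basis than def2-SVP. B3LYP-D3(BJ)/def2-SVP puts this step's electronic reaction energy too low: on the same geometries ωB97M-V/def2-TZVP gives -35.5 kcal/mol.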